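How far along its path does the saddle point of this step lie, and where does that stand among the other steps of its class?

Begin at the reactant end of the path, before any bond has started to change, and take the reaction as drawn: `CCC[C:2](=[O:4])[CH2:9][B:5](C)C>>CCC[C:2]([O:4][B:5](C)C)=[CH2:9]`.

The step drawn here, read from left to right, is a 1,3-shift of boron from carbon to oxygen in an alpha-boryl ketone.

Read the left-hand structure slowly. It is a neutral open-chain ketone. The carbonyl carbon is C2, and it has three neighbours: O4, joined to it by a double bond; C9; and a propyl chain of three carbons. That chain carries no label and stands unchanged on both sides of the arrow. C9 is a methylene carbon with two hydrogens, and its other two neighbours are C2 and boron. B5 has three neighbours as well: C9 and two methyl groups. O4 has C2 as its one neighbour. So the four reacting atoms form a chain of bonds, B5 to C9, C9 to C2, C2 to O4, and B5 and O4 are the two ends of that chain, with no bond between them.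

Now read the right-hand structure the same way. Every atom of the left side is there again, so the two molecules are isomers. B5 keeps both methyl groups, and its third neighbour is now O4. C9 keeps its two hydrogens and has become a methylene end. C2 keeps the propyl chain. O4 now has two neighbours, C2 and B5.

The changes can be counted from these two drawings. One bond forms: B5-O4 is the new bond. One bond breaks: B5-C9 is lost. The two remaining bonds of the chain stay in place with a changed order: C9-C2 rises to a double bond, and C2-O4 drops to a single bond. All four changes belong to the same step.

The groups at the reacting atoms take no part in these changes as drawn. B5 bears two methyl groups, C2 bears the propyl chain, C9 bears two hydrogens, and O4 bears no group of its own.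

Energies are electronic, at B3LYP-D3(BJ)/def2-SVP in the gas phase, counted from the minimum at the reactant end of the path; how far a bond has come means the share made of its change in Wiberg bond order between the path's two ends. 8.6 kcal/mol is the barrier, -18.4 kcal/mol the reaction energy. The saddle point has B5-O4 at 1.56 Å (bond order 0.72) and B5-C9 at 1.90 Å (bond order 0.54). 51%: so far, on the mean, the two forming and breaking bonds have come at the saddle point; over 59 steps of the class, computed alike, the median is 52%, and the middle eight tenths run from 49% to 54%: this step lies inside that span. Halved at the median of their reaction energies, -13.4 kcal/mol, these steps show a median of 51% at the saddle points of the more downhill half and of 52% in the other half: within a point of each other: in this class the two halves do not part; this step is of the more downhill half. Three classes computed alike, in the order of their median reaction energies, each with that median and with the median of how far the bonds have come at its saddle points: a 1,3-dipolar cycloaddition of a nitrone to an alkyne, 229 steps: -43.2 kcal/mol, 31%; this step's class, 59 steps: -13.4 kcal/mol, 52%; a retro-Diels-Alder loss of an alkyne from a 7-oxanorbornadiene to a furan, 198 steps: +11.1 kcal/mol, 60%. Of every 100 steps of this step's class 51 have the bond in B5-O4's place further along at the saddle point, 0 the one in B5-C9's place, and in 49 the two are level or no call can be made; for this step no call can be made. Eight of ten or more of the steps of this step's class keep within 3 points of its median; allow for as much on a next step of the class.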